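Notes to self on `CC(=O)OCC[C:9](=[O:5])[CH2:3][SiH3:7]>>CC(=O)OCC[C:9]([O:5][SiH3:7])=[CH2:3]`.

Seeing these structures, the forecaster pictured a ring of Si7, C3, C9 and O5 in which silicon would be briefly five-coordinate. It reasoned that silicon would tolerate a hypervalent arrangement of this kind. The carbon being left and the oxygen being approached would both sit around silicon in that picture.

As drawn, from left to right, this step is a 1,3-shift of a silyl group from carbon to oxygen.

Before going on, I should read the drawing properly. C3 is a methylene carbon that bears the silyl group, and Si7 carries three hydrogens. C3 is joined to the carbonyl carbon C9, and O5 is the carbonyl oxygen. C9 also carries a chain of two methylene groups, and that chain ends at the oxygen of an acetate ester. The ester end reads the same on both sides of the arrow. Across the step, Si7-C3 breaks and Si7-O5 forms. In the drawing C3-C9 rises to a double bond and C9-O5 drops to a single bond. The product therefore has silicon on oxygen and a terminal methylene on C9.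

Now the forecast on how hard this should be. The forecaster reasoned that the strength of the silicon-oxygen bond relative to the silicon-carbon bond would put the product well below the reactant. The transition state should accordingly avoid being very late. Against that pull, the forecaster thought the closed ring would cost energy. It judged that a silyl group with only hydrogens would be small and would feel that cost in full. It assumed that the ester-bearing chain on C9 would be a remote spectator and would add no stabilization. The forecaster inferred a figure for the barrier from that balance of driving force and ring cost.

Then the geometry of the saddle point. The forecaster assumed that Si7-C3 would be stretched beyond its normal length. It expected Si7-O5 to remain well beyond its final length at that point. The forecaster reasoned that both bonds would be about equally made and broken, and it judged that the driving force would pull the saddle point only weakly toward the reactant. It concluded that the transition state would be central.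

Now to the calculation, conventions included, so that I can trust these notes later. Barriers are counted from the reactant at its lowest located minimum; unless something else is named they are given in electronic energy with zero-point energy, in the gas phase, at ωB97M-V/def2-TZVP//B3LYP-D3(BJ)/def2-SVP. What does the path look like overall? The path has a single stage. The saddle point on it has a single imaginary frequency of 492i cm-1.

Next, the energies of the step. For the two ends the calculation places a reaction energy in electronic energy with zero-point energy between the separate, relaxed molecules of the two sides at ωB97M-V/def2-TZVP//B3LYP-D3(BJ)/def2-SVP in the gas phase that comes to -6.8 kcal/mol. For the climb itself it yields a barrier in electronic energy with zero-point energy above the reactant at its lowest located minimum at ωB97M-V/def2-TZVP//B3LYP-D3(BJ)/def2-SVP in the gas phase that comes to 27.0 kcal/mol. The blind forecast of 31.0 kcal/mol for the barrier in electronic energy with zero-point energy above the reactant at its lowest located minimum at ωB97M-V/def2-TZVP//B3LYP-D3(BJ)/def2-SVP in the gas phase lies 4.0 kcal/mol over the calculated value.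

On to the two silicon bonds, one at a time. For the carbon side the geometries to compare are Si7-C3 at 1.91 Å at the reactant end of the path and Si7-C3 at 2.25 Å at the transition state. The forecast of 2.25 Å for Si7-C3 is exactly the calculated value and counts as a hit. For the oxygen side the pair to look at is Si7-O5 at 1.68 Å at the product end of the path and Si7-O5 at 1.94 Å at the transition state. The forecast of 1.95 Å for Si7-O5 is 0.01 Å longer than the calculated value and counts as a hit.

Lengths are one view of the saddle point, and electrons are another. By bond order is meant the Wiberg bond order in the IAO basis, by charge the IAO charge, at B3LYP-D3(BJ)/def2-SVP. Where does the charge sit? The migrating silicon shows a charge of 0.64 e on Si7 at the reactant end of the path and a charge of 0.76 e on Si7 at the transition state. The oxygen shows a charge of -0.41 e on O5 at the reactant end of the path and a charge of -0.51 e on O5 at the transition state. The methylene carbon shows a charge of -0.57 e on C3 at the reactant end of the path and a charge of -0.52 e on C3 at the transition state.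

What about the bonds themselves? The silicon pair has a bond order of 0.44 for Si7-O5 and a bond order of 0.42 for Si7-C3. The carbon framework of the old carbonyl has a bond order of 1.37 for C3-C9 and a bond order of 1.37 for C9-O5. The motion across the barrier is shared out like this: Si7-O5 makes up 34% of the stretching of the two forming and breaking bonds in the imaginary mode, and Si7-C3 makes up 66% of the stretching of the two forming and breaking bonds in the imaginary mode. How far along is each silicon bond? Si7-O5 has covered 54% of the way to its product bond order at the transition state, and Si7-C3 has covered 54% of the way to its product bond order. The two forming and breaking bonds have made 54% of their change in bond order on average. The blind forecast that the transition state would be central holds: this is a central transition state.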